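`C/[N:8]=[C:4](\C(F)(F)F)[O:9][c:6]1ccc(-c2ccco2)cc1>>C[N:8]([C:4](C(F)(F)F)=[O:9])[c:6]1ccc(-c2ccco2)cc1`

`C/[N:8]=[C:4](\C(F)(F)F)[O:9][c:6]1ccc([N+](=O)[O-])cc1>>C[N:8]([C:4](C(F)(F)F)=[O:9])[c:6]1ccc([N+](=O)[O-])cc1`

Read from left to right, both reactions drawn here are of one class: each is a Chapman rearrangement.

The two structures differ at a single place: the substituent para to C6 on the aryl ring is a 2-furyl group in the 2-furyl member and a nitro group in the nitro member. Every other atom is common to the pair. Each reactant is an aryl imidate. Its carbon C4 carries a trifluoromethyl group, a double bond to N8 and a single bond to O9; N8 bears a methyl group, and O9 links C4 to the ring carbon C6. In both members the aryl ring passes from oxygen to nitrogen: the C6-N8 bond forms and the C6-O9 bond breaks. O9-C4 rises to a double bond, and C4-N8 drops to a single bond. The changed group stands on the ring carbon opposite C6, three ring bonds away, so it sits neither on an atom that gains or loses a bond nor next to one. The 2-furyl group is a five-membered ring with one oxygen, joined through the carbon next to that oxygen. The nitro group is joined through its nitrogen, which has a formal positive charge, and one of its two oxygens has a formal negative charge. Each product is a tertiary amide: N8 carries the methyl group, the aryl ring and the carbonyl carbon C4, which keeps its trifluoromethyl group.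

Both kinds of energy are computed on one set of geometries, optimised at B3LYP-D3(BJ)/def2-SVP, with the harmonic frequencies from there; for either member a barrier is the height above the reactant at its lowest located minimum; every barrier below is computed at B3LYP-D3(BJ)/def2-SVP in the gas phase; gaps of 1.0 kcal/mol or less are left uncalled; zero-point-corrected means that the zero-point energy of the harmonic vibrations is added to the electronic energy. In electronic energy one finds a barrier of 43.8 kcal/mol for the 2-furyl member and of 40.5 kcal/mol for the nitro member; the nitro member's is the lower by 3.3 kcal/mol. In the zero-point-corrected energy the calculation gives 41.9 kcal/mol for the 2-furyl member and 39.0 kcal/mol for the nitro member, a gap of 2.9 kcal/mol with the nitro member as the lower. The change from electronic energy to the zero-point-corrected energy moves the 2-furyl member's barrier by -1.9 kcal/mol and the nitro member's by -1.5 kcal/mol; taken as the nitro member's barrier less the 2-furyl member's, the gap is -3.3 kcal/mol in electronic energy and -2.9 kcal/mol in the zero-point-corrected energy, a move of 0.4 kcal/mol. With 178 pairs of 132 reactions of this class counted, 1.6 kcal/mol is the median size of a barrier's move and 0.2 kcal/mol that of a gap's; eight of ten gaps move by 0.3 kcal/mol or less; among the 99 pairs with a called gap in electronic energy the order is the same in the zero-point-corrected energy for 86, the other way round for none and too close to call for 13; the count takes in this pair too. If a further pair of this class is in question, the gap in electronic energy stands for the gap in the zero-point-corrected energy, give or take 0.3 kcal/mol in eight cases of ten; a single barrier is another matter: its median move, 1.6 kcal/mol, is at least twice the gap's, 0.2 kcal/mol; the 0.3 kcal/mol comes from the spread of the gaps' moves and says nothing of the error of the harmonic treatment. Worked on this pair: a move of 0.4 kcal/mol, beyond the allowance of 0.3 kcal/mol; and the order stands: the lower barrier is the nitro member's in electronic energy and in the zero-point-corrected energy.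

How often such an estimate holds was counted on some computed cases of the class; for further cases it may hold less often.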